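I start with what is drawn. The reactant is `C[O:5][C:2](=[O:9])/[C:8](C)=N\O`. C2 is the carbonyl carbon of a methyl ester. It carries the doubly bonded O9 and the methoxy oxygen O5. Its third neighbour is C8. C8 is the carbon of an oxime: it bears a methyl group and is doubly bonded to a nitrogen that carries a hydroxyl group.

Now the products. One is `[O+:9]#[C-:2]`, carbon monoxide, made of C2 and O9. The other is `C[O:5]/[C:8](C)=N\O`, where the methoxy oxygen stands on C8. I list what must happen. C8-O5 forms. C2-C8 breaks. C2-O5 breaks. Two bonds break and one forms. C2, O5 and C8 make a ring of three atoms at the transition state, and O9 stands outside that ring.

What would one expect from the structures alone? The forecaster reasoned that O5 has to bridge C2 and C8 while still bound to C2. It reasoned that the bond between two trigonal carbons is strong, and that the double bond at C8 would have to distort to accept the oxygen. The help from the oxime hydroxyl and from the leaving carbon monoxide was thought to be small, so the forecaster expected a very costly climb. The forecaster pictured the migration going first: O5 should loosen from C2 and swing toward C8, and C2-C8 should give way only afterwards. It concluded that the transition state would be late, with C2-C8 already stretched. It also expected two stages, migration and then departure.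

Now I walk the path. I need conventions before any number. For the energies, barriers are counted from the minimum at the reactant end of the path; unless something else is named they are given in electronic energy, in the gas phase, at B3LYP-D3(BJ)/def2-SVP. For the bonds, the charges are IAO charges and the bond orders are of Wiberg's kind, in the IAO basis.

Where is the top of the path? The transition state comes at 49% of the stretch of the path in which the bonds change. I look at the three-atom ring there, all three edges at once: at 49% of the stretch of the path in which the bonds change the electronic energy at B3LYP-D3(BJ)/def2-SVP in the gas phase is 72.3 kcal/mol above the minimum at the reactant end of the path, with C8-O5 at 1.70 Å (bond order 0.50), C2-C8 at 1.57 Å (0.80), C2-O5 at 1.88 Å (0.43). That point is the saddle, and the calculation gives a barrier in electronic energy above the minimum at the reactant end of the path at B3LYP-D3(BJ)/def2-SVP in the gas phase that comes to 72.3 kcal/mol. A single-point check on the same geometry yields a barrier in electronic energy above the minimum at the reactant end of the path at ωB97M-V/def2-TZVP//B3LYP-D3(BJ)/def2-SVP in the gas phase that comes to 74.1 kcal/mol. On the height, the blind forecast of 72.0 kcal/mol for the barrier in electronic energy above the minimum at the reactant end of the path at B3LYP-D3(BJ)/def2-SVP in the gas phase was 0.3 kcal/mol too low, which counts as a hit. As for where the saddle sits, the blind forecast that the transition state would be late does not hold: judged by how far the bond changes have come, the transition state is central.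

Next question: which edge of the ring goes when? I take the two breaking bonds. C2-O5 reaches half of its change at 40% of the stretch of the path in which the bonds change. C2-C8 reaches half of its change at 71% of that stretch. Concerning that sequence, the blind forecast that C2-O5 would change before C2-C8 along the path holds: along the path C2-C8 lags behind C2-O5. The new bond also has a place relative to the carbon-carbon bond: along the path C8-O5 changes before C2-C8.

I move on, past the saddle, toward the product end. What to look at now is how carbon monoxide is still tied to the rest, through C8 and through O5. Here at 75% of the stretch of the path in which the bonds change the electronic energy at B3LYP-D3(BJ)/def2-SVP in the gas phase is 53.9 kcal/mol above the minimum at the reactant end of the path, with C8-O5 at 1.46 Å (bond order 0.88), C2-C8 at 1.84 Å (0.38), C2-O5 at 2.12 Å (0.17).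

One question is left, the shape of the whole path. The blind forecast that the path would run in two stages does not hold: the path runs in one stage.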